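Compound P, `[c:7]1([c:1](OC)cc(c[c:4]1[O:2]C)OC)-[c:5]1[n:8](C)/c(s[cH:6]1)=N\C(c1ccccc1)=O`, is best read from its benzoyl end. A benzene ring leads through a carbonyl group to an imine nitrogen, and that nitrogen is doubly bonded to a ring carbon lying between the sulfur atom and N8 of a thiazole ring. Following the ring from that carbon through N8 brings the eye to C5, and C7-C5 then leads out to a second benzene ring, which carries methoxy groups. The origin of both energies and geometries is OrbMol v2 (a neural network potential). Compound Q, `C(c1[cH:16][c:15](-[c:13]2[c:10](ccc[c:9]2[O:12]C)OC)[n:14](n1)-[c:17]1ccnc2cc(ccc12)Cl)(N[C@H](C(O)=O)CC)=O`, is best read from its acid end. A carboxylic acid sits on a stereocentre that also holds an ethyl group and an amide nitrogen, and the amide carbonyl is attached to a carbon of a pyrazole ring. From that carbon the walk crosses both ring nitrogens, ending at N14, and reaches C15, where C13-C15 leads out to a benzene ring. A quinoline with one chlorine atom completes the drawing. Each shows the passage of two joined aromatic rings through one plane. In each case the moving bond joins a benzene carbon to a carbon of an azole ring, and each azole side offers one ring carbon and one ring nitrogen to the benzene side. What differs there is the group on that nitrogen, along with the azole ring itself, which holds sulfur in one case and a second nitrogen in the other. The molecules differ in more than the groups next to the axis. Compound P comes first. Of the four atoms beside the axis of compound P, C1 bears a methoxy group, C4 bears a methoxy group, C6 bears a hydrogen and N8 bears a methyl group. Going through the plane brings C4 of compound P past C6 and C1 past N8. In the starting form the angle between the two ring planes of compound P is about 65°, at the top of the barrier 17°, in the final form about 65°. Where C4 of compound P passes C6, O2···H6 closes to 2.01 Å at the top of the barrier. The potential was built to copy ωB97M-V in def2-TZVPD. Compound Q follows in the same order of reading. Of the four atoms beside the axis of compound Q, N14 bears an aryl ring, C16 bears a hydrogen, C9 bears a methoxy group and C10 bears a methoxy group. In the flat form of compound Q C9 lines up with C16, and C10 with N14. The twist about C13-C15 of compound Q moves from about 60° through 6° at the top of the barrier to about 60°. On the edge where C9 of compound Q faces C16, the closest contact at the top of the barrier is O12···H16 at 2.06 Å. N14-C17 of compound Q turns as well on the way. The two climbs can now be set side by side. Gas-phase electronic energy is meant, measured from the first minimum. The first turn crosses a saddle point 23.0 kcal/mol above the start for compound P, and the second makes a climb of 14.3 kcal/mol to the saddle point for compound Q. Each barrier comes from one starting conformer only. The end of compound P lies at 0.2 kcal/mol against the start, which counts as level. Each molecule has one located transition state here, and more may exist. End minus start of compound Q is 0.4 kcal/mol, too little to call one the lower. Which of the two turns costs the greater climb? Compound P has the higher barrier, 8.7 kcal/mol above that of compound Q.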